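`[CH2:1]=[NH+:8][CH2-:3].CC(C)O[CH:2]=[CH2:7]`

Five atoms make up the ring in which the bonds change: C1, N8 and C3 in one partner, C2 and C7 in the other. Trust nothing yet but the drawing, so start from that: `[CH2:1]=[NH+:8][CH2-:3].CC(C)O[CH:2]=[CH2:7]>>CC(C)O[C@@H:2]1[CH2:3][NH:8][CH2:1][CH2:7]1`. As drawn, from left to right, this step is a 1,3-dipolar cycloaddition of an azomethine ylide to an alkene.

What does the drawing actually show? In the left-hand partner, C1 is a methylene end joined to N8 by a double bond, and C3 is a methylene end joined to N8 by a single bond. N8 carries the formal positive charge and C3 the formal negative one. In the right-hand partner, C2 bears the isopropoxy group through its oxygen, and C7 is the methylene end of the double bond. Two bonds form, C1-C7 and C3-C2. C1-N8 drops to a single bond, and C7-C2 drops to a single bond. The drawn product holds a five-membered ring of four carbons and one nitrogen, with the isopropoxy group still on C2 and N8 now neutral.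

The drawing says which atoms end up joined. It gives no distances and no heights, and those need conventions of their own. Throughout, unless something else is named, an energy here is an electronic energy at B3LYP-D3(BJ)/def2-SVP in the gas phase and a barrier is counted from the complex of the two partners. Likewise, charges are IAO charges and bond orders are Wiberg bond orders in the IAO basis.

How far does C7 stand from C1, and C2 from C3, on the reactant side of the path? At 4% of the stretch of the path in which the bonds change, the electronic energy at B3LYP-D3(BJ)/def2-SVP in the gas phase is 1.7 kcal/mol above the complex of the two partners, with C1-C7 at 2.74 Å (bond order 0.09), C3-C2 at 2.78 Å (0.09).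

Where, then, does the transition state lie? 32% of the stretch of the path in which the bonds change lies before the transition state.

And what does the bond order say of C1-C7 and C3-C2 at that saddle point? The two forming bonds have made 25% of their change in bond order at the transition state, on average: by that measure (under 40% early, over 60% late) it is early; where it lies on the way, in per cent of the stretch, is another measure.

How high is that saddle point, and does the answer survive a change of level? The calculation gives a 4.5 kcal/mol barrier at B3LYP-D3(BJ)/def2-SVP in the gas phase, in electronic energy, above the complex of the two partners. Beside it stands a 5.8 kcal/mol barrier at ωB97M-V/def2-TZVP//B3LYP-D3(BJ)/def2-SVP in the gas phase, in electronic energy, above the complex of the two partners.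

The path has a single stage.

Past the transition state, what has become of C1-C7 and C3-C2? At 75% of the stretch of the path in which the bonds change, the electronic energy at B3LYP-D3(BJ)/def2-SVP in the gas phase is 22.9 kcal/mol below the complex of the two partners, with C1-C7 at 1.84 Å (bond order 0.85), C3-C2 at 2.06 Å (0.74).

The path goes on beyond the point at 75% of that stretch: the energy there is still 35.3 kcal/mol above the minimum at the product end of the path. The step as drawn carries a -58.2 kcal/mol reaction energy at B3LYP-D3(BJ)/def2-SVP in the gas phase, in electronic energy, between the minima at the two ends of the path. For steps of this kind the more reliable ωB97M-V/def2-TZVP puts the reaction energy about 9 kcal/mol lower than B3LYP-D3(BJ)/def2-SVP does, which would make it about -67 kcal/mol for this step.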